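We begin at the reactant end of the path, with two separate molecules on the board and no bond yet between them. The whole step, with labels on the reacting atoms, reads `COC(=O)[c:6]1[cH:2][cH:8]oc(=O)[cH:1]1.C[C:7]#[CH:4]>>COC(=O)[C:6]1=[CH:2][C@@H:8]2OC(=O)[C@H:1]1[C:7](C)=[CH:4]2`. As drawn, from left to right, this step is a Diels-Alder reaction of a 2-pyrone with an alkyne.

Let us walk around the ring of the left-hand molecule, `COC(=O)[c:6]1[cH:2][cH:8]oc(=O)[cH:1]1`. It has six ring atoms: C6, C2, C8, the ring oxygen, the ring carbonyl carbon and C1. The methyl ester group stands on C6, C8 carries the ring oxygen, and C1 is bonded to the ring carbonyl carbon. C1, C2 and C8 each carry a hydrogen. The partner, `C[C:7]#[CH:4]`, is a chain of three carbons: C7 bears the methyl group, and C4 is the terminal carbon with its hydrogen.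

Two bonds must form, C1-C7 and C8-C4. On the right of the arrow, C1 and C8 are joined by three bridges of two atoms each: C6 and C2, C7 and C4, and the ring carbonyl carbon with the ring oxygen. In the drawing, C6-C2 rises to a double bond, while C1-C6 and C2-C8 each drop to a single bond. The triple bond C7-C4 is drawn as a double bond on the right.

Now we need numbers, and a word on what they mean. What follows is electronic energy at B3LYP-D3(BJ)/def2-SVP in the gas phase wherever nothing else is named, with each barrier counted from the complex of the two partners. For the bonds, the charges are IAO charges and the bond orders are of Wiberg's kind, in the IAO basis.

Our eyes go to two pairs of atoms, C1 with C7 and C8 with C4. At 26% of the stretch of the path in which the bonds change the electronic energy at B3LYP-D3(BJ)/def2-SVP in the gas phase is 21.7 kcal/mol above the complex of the two partners, with C1-C7 at 2.44 Å (bond order 0.16), C8-C4 at 2.31 Å (0.20).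

Where does the transition state lie? The transition state comes at 40% of the stretch of the path in which the bonds change.

How high does it stand? The calculation finds a barrier of 24.2 kcal/mol in electronic energy above the complex of the two partners at B3LYP-D3(BJ)/def2-SVP in the gas phase. Beside it stands a barrier of 26.8 kcal/mol in electronic energy above the complex of the two partners at ωB97M-V/def2-TZVP//B3LYP-D3(BJ)/def2-SVP in the gas phase.

How far have the forming bonds C1-C7 and C8-C4 come at that saddle point? The two forming bonds have made 34% of their change in bond order at the transition state, on average: by that measure (under 40% early, over 60% late) it is early; where it lies on the way, in per cent of the stretch, is another measure.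

Along the path the bonds change in one stage.

We return to the same two pairs of atoms, C1 with C7 and C8 with C4. At 99% of the stretch of the path in which the bonds change the electronic energy at B3LYP-D3(BJ)/def2-SVP in the gas phase is 22.1 kcal/mol below the complex of the two partners, with C1-C7 at 1.64 Å (bond order 0.90), C8-C4 at 1.58 Å (0.96). At 99% of that stretch the path is not yet at its end: the energy there lies 9.9 kcal/mol above the minimum at the product end of the path. For the whole path we write down a -32.0 kcal/mol reaction energy in electronic energy between the minima at the two ends of the path at B3LYP-D3(BJ)/def2-SVP in the gas phase.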